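A: Start with the ring of `COc1ccc([C@@H:7]2[CH2:6][C:8](C(F)(F)F)=[N:1]2)cc1`. C7 carries the 4-methoxyphenyl group and a hydrogen, C6 is a methylene carbon between C7 and C8, C8 carries the trifluoromethyl group, and C8 is double-bonded to N1, which closes back onto C7.
B: And the partner?
A: `CO[C@H:7]1[CH2:6][C:8](C(F)(F)F)=[N:1]1`, the methoxy member. A methoxy group stands on C7 in place of the aryl ring. Nothing else differs.
B: What do the two structures do?
A: The 4-methoxyphenyl member opens as `COc1ccc([C@@H:7]2[CH2:6][C:8](C(F)(F)F)=[N:1]2)cc1>>COc1ccc(/[CH:7]=[N:1]/[C:8](C(F)(F)F)=[CH2:6])cc1`, and the methoxy member as `CO[C@H:7]1[CH2:6][C:8](C(F)(F)F)=[N:1]1>>CO/[CH:7]=[N:1]/[C:8](C(F)(F)F)=[CH2:6]`. C6-C7 breaks. C8-N1 drops to a single bond, while C6-C8 rises to a double bond and N1-C7 rises to a double bond.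
B: So the group that was changed sits directly on an atom of the breaking bond, and on one end of the new carbon-nitrogen double bond as well.
A: Yes, on C7 itself, with C6 as its neighbour across the breaking bond. Two questions open up. What does the swap do to the barrier, and what does it do at the transition state around C7?
B: The barrier, then.
A: What follows is electronic energy at ωB97M-V/def2-TZVP on geometries from B3LYP-D3(BJ)/def2-SVP in the gas phase wherever nothing else is named, with each barrier counted from the reactant at its lowest located minimum. On that footing, from the methoxy member to the 4-methoxyphenyl member the barrier in electronic energy above the reactant at its lowest located minimum at ωB97M-V/def2-TZVP//B3LYP-D3(BJ)/def2-SVP in the gas phase goes up by 3.9 kcal/mol, from 24.7 kcal/mol to 28.6 kcal/mol.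
B: Now each transition state. The bond on the changed carbon is the one to take up. How long is C6-C7 at each saddle point, and how are charges counted?
A: Bond orders are Wiberg bond orders in the IAO basis and charges are IAO charges, at B3LYP-D3(BJ)/def2-SVP. For the breaking bond itself, C6-C7 at the transition state of the methoxy member, 2.04 Å, is shorter than that bond at the transition state of the 4-methoxyphenyl member, 2.08 Å. As for where each saddle point stands on the path, the transition state is central in both members.
B: What charge sits on C7, the carbon bearing the changed group?
A: In the optimised structures, the charge on C7 at the transition state of the methoxy member, 0.23 e, is more positive than that at the transition state of the 4-methoxyphenyl member, 0.05 e.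
B: And at C6, across the breaking bond?
A: At that end of the bond, the charge on C6 at the transition state of the 4-methoxyphenyl member, -0.36 e, is more positive than that at the transition state of the methoxy member, -0.39 e.
B: Where does each step end, once the open chain has formed?
A: For the finished ring opening, the calculation finds that the reaction energy in electronic energy between the separate, relaxed molecules of the two sides at ωB97M-V/def2-TZVP//B3LYP-D3(BJ)/def2-SVP in the gas phase for the methoxy member, -15.1 kcal/mol, is lower than that for the 4-methoxyphenyl member, -9.2 kcal/mol.
B: And the barriers from the method that gave the geometries?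
A: Set beside the barriers already named, the barrier in electronic energy above the reactant at its lowest located minimum at B3LYP-D3(BJ)/def2-SVP in the gas phase for the methoxy member, 21.5 kcal/mol, is lower than that for the 4-methoxyphenyl member, 24.4 kcal/mol.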